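On the left of `O=[N+]([O-])c1ccc([C:6]#[CH:8])cc1.C[B:4](C)[Cl:3]>>C[B:4](C)/[C:6](c1ccc([N+](=O)[O-])cc1)=[CH:8]\[Cl:3]`, C6 of the alkyne bears a benzene ring with a nitro group in the para position, and C8 bears a single hydrogen. B4, the boron of the other partner, bears two methyl groups and Cl3. On the right, B4 is bonded to C6 and Cl3 to C8, and the two stand on the same side of a carbon-carbon double bond, where the left side has a triple bond. The drawing requires that C6-B4 forms, C8-Cl3 forms and B4-Cl3 breaks. The step drawn here, read from left to right, is a haloboration of an alkyne, boron and the halogen adding to one side over four centres.

How high is the barrier of this step? One saddle point can be quoted as several numbers, all of them correct. Which kind of energy is meant, and from which starting point is it counted?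

Throughout this discussion, unless something else is named, barriers are counted from the separated molecules and given in electronic energy, in the gas phase, at ωB97M-V/def2-TZVP//B3LYP-D3(BJ)/def2-SVP. The series opens with a barrier of 21.5 kcal/mol above the separated molecules, in electronic energy at ωB97M-V/def2-TZVP//B3LYP-D3(BJ)/def2-SVP in the gas phase. Each further kind of energy brings its own value for the same saddle point. Zero-point energy comes next, with a barrier of 22.5 kcal/mol above the separated molecules, in electronic energy with zero-point energy at ωB97M-V/def2-TZVP//B3LYP-D3(BJ)/def2-SVP in the gas phase. Enthalpy gives a barrier of 21.9 kcal/mol above the separated molecules, in enthalpy at ωB97M-V/def2-TZVP//B3LYP-D3(BJ)/def2-SVP in the gas phase.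

The free energy of activation is the difference in Gibbs energy between the transition state and the starting species at a given temperature and standard state, the quantity that transition-state theory places in the exponent of the rate constant. In free energy the calculation arrives at a barrier of 34.8 kcal/mol above the separated molecules, in free energy (harmonic, 1 atm) at ωB97M-V/def2-TZVP//B3LYP-D3(BJ)/def2-SVP in the gas phase. Handling the low modes after Grimme yields a barrier of 35.7 kcal/mol above the separated molecules, in free energy (low modes after Grimme, 1 atm) at ωB97M-V/def2-TZVP//B3LYP-D3(BJ)/def2-SVP in the gas phase. The standard state closes the series, with a barrier of 32.9 kcal/mol above the separated molecules, in free energy (harmonic, 1 M) at ωB97M-V/def2-TZVP//B3LYP-D3(BJ)/def2-SVP in the gas phase. Beside it stands a barrier of 33.8 kcal/mol above the separated molecules, in free energy (low modes after Grimme, 1 M) at ωB97M-V/def2-TZVP//B3LYP-D3(BJ)/def2-SVP in the gas phase.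

All of these values share the separated molecules as their zero. The two partners also form a complex, the minimum at the reactant end of the path, and that minimum is a second place to start the count. From this complex the electronic energy gives a barrier of 25.8 kcal/mol above the complex of the two partners, in electronic energy at ωB97M-V/def2-TZVP//B3LYP-D3(BJ)/def2-SVP in the gas phase. In free energy the same complex gives a barrier of 29.4 kcal/mol above the complex of the two partners, in free energy (harmonic, 1 M) at ωB97M-V/def2-TZVP//B3LYP-D3(BJ)/def2-SVP in the gas phase.

How far apart do the two zeros lie? Counted from the complex of the two partners the barrier in electronic energy at B3LYP-D3(BJ)/def2-SVP in the gas phase is 5.5 kcal/mol higher than counted from the separated molecules. Keep basis-set superposition in mind: with a double-zeta basis, partners that sit close use each other's basis functions, so the complex and the saddle point both come out a few kcal/mol too low relative to the separated molecules.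

Where does the step lead? The drawn product is an alkene with boron on C6 and chlorine on C8. The path has a -7.3 kcal/mol reaction energy between the minima at the two ends of the path, in electronic energy at B3LYP-D3(BJ)/def2-SVP in the gas phase. The step has a -5.6 kcal/mol reaction energy between the minima at the two ends of the path, in electronic energy at ωB97M-V/def2-TZVP//B3LYP-D3(BJ)/def2-SVP in the gas phase.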